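`C[C:9]#[CH:2].CC(C)C[S:8][OH:3]`

A single group is exchanged between the two reactions: the substituent on S8 is isobutyl in one member and cyclopropyl in the other. The isobutyl member is drawn as `C[C:9]#[CH:2].CC(C)C[S:8][OH:3]>>CC(C)C[S@:8](/[CH:2]=[CH:9]/C)=[O:3]`, and the cyclopropyl member as `C[C:9]#[CH:2].C1CC1[S:8][OH:3]>>C/[CH:9]=[CH:2]/[S@:8](C1CC1)=[O:3]`. The sulfur partners are `CC(C)CSO` and `OSC1CC1`, and the other partner, `C#CC`, is shared by both. The cyclopropyl group is a three-membered ring. The isobutyl group is joined through a methylene end and branches one carbon out from it.

S8 carries O3, and O3 carries H3. C2 is the terminal carbon of the triple bond, and C9 is the carbon bearing the methyl group. Two bonds form and one breaks: C2-S8 forms, C9-H3 forms, and O3-H3 breaks. C9-C2 is drawn triple on the left and double on the right, and S8-O3 single on the left and double on the right. The varied group stands directly on a reacting atom: S8 is one end of the new bond C2-S8.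

What does exchanging this group do to the barrier? Energies are given in electronic energy at ωB97M-V/def2-TZVP//B3LYP-D3(BJ)/def2-SVP in the gas phase and a barrier is counted from the separated molecules, unless something else is named. In the calculation, from the cyclopropyl member to the isobutyl member the barrier in electronic energy above the separated molecules at ωB97M-V/def2-TZVP//B3LYP-D3(BJ)/def2-SVP in the gas phase goes down by 1.9 kcal/mol, from 19.0 kcal/mol to 17.1 kcal/mol.

What do the two transition states look like, bond by bond? The bond orders are of Wiberg's kind, in the IAO basis, at B3LYP-D3(BJ)/def2-SVP. The group stands on S8. The bond to ask about next is C2-S8, and then the two bonds to H3. How far has each of them come in each member, and how evenly do they change? The two members are about the same in the mean share of their change in bond order that the three forming and breaking bonds have made, the share of its change in bond order that C9-H3 has made, the share of its change in bond order that C2-S8 has made, the share of its change in bond order that O3-H3 has made and the synchronicity, all at the transition state.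

Within each member, H3 is passing from O3 to C9. For the isobutyl member, at the transition state of the isobutyl member, O3-H3 and C9-H3 are about equally far along. The cyclopropyl member gives this answer: O3-H3 and C9-H3 are about equally far along at the transition state of the cyclopropyl member.

Where does the step end? The isobutyl member arrives at `C/C=C/[S@](=O)CC(C)C` and the cyclopropyl member at `C/C=C/[S@@](=O)C1CC1`. For these two ends of the path, the reaction energy in electronic energy between the separate, relaxed molecules of the two sides at ωB97M-V/def2-TZVP//B3LYP-D3(BJ)/def2-SVP in the gas phase for the cyclopropyl member, -29.3 kcal/mol, and that for the isobutyl member, -29.6 kcal/mol, are about the same.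

Turning to the geometry's own method, the barrier in electronic energy above the separated molecules at B3LYP-D3(BJ)/def2-SVP in the gas phase for the cyclopropyl member, 11.8 kcal/mol, and that for the isobutyl member, 11.3 kcal/mol, are about the same.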